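`Br/[CH:2]=[CH:4]/[CH:6]=[CH2:1].N#C/[CH:5]=[CH:3]/C#N`

Six atoms carry everything here: C1, C6, C4, C2, C3, C5, and at the saddle point they make a ring of six reacting atoms. I start from that ring and walk round it.

The diene is `Br/[CH:2]=[CH:4]/[CH:6]=[CH2:1]`. C1 is its methylene end, C2 bears the bromine, and C6 and C4 lie between them. The other molecule is `N#C/[CH:5]=[CH:3]/C#N`, with one cyano group on C5 and one on C3. The product is `N#C[C@H:5]1[CH2:1][CH:6]=[CH:4][C@@H:2](Br)[C@@H:3]1C#N`.

I read the changes off the drawings. C1-C5 forms. C2-C3 forms. That makes two new bonds, one at each end of the diene. C1-C6 drops to a single bond. C4-C2 drops to a single bond. C5-C3 drops to a single bond. C6-C4 rises to a double bond. The product is a cyclohexene. The bromine on C2 sits next to the cyano group on C3. I commit to that map and move on.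

Now the energy. I need a convention before any number: the level is B3LYP-D3(BJ)/def2-SVP in the gas phase and the energies are given in electronic energy, unless something else is named; a barrier is counted from the separated molecules. The saddle point and the minima on both sides were optimised at that level. Every other level is a single point on those same structures.

What is open? How far does the barrier of this one step differ when I exchange the level? Which way does each exchange go? I leave both unanswered until the calculations speak.

I take the shifts in order of the names. I begin with the same functional name in its plain form and the Pople basis: set against B3LYP-D3(BJ)/def2-SVP, B3LYP/6-31G(d)//B3LYP-D3(BJ)/def2-SVP raises the barrier, counted from the separated molecules, by 10.8 kcal/mol, both in electronic energy in the gas phase. Next I keep that basis and add the correction term: set against B3LYP-D3(BJ)/def2-SVP, B3LYP-D3(BJ)/6-31G(d)//B3LYP-D3(BJ)/def2-SVP moves the barrier, counted from the separated molecules, by 0.4 kcal/mol, which counts as about the same, both in electronic energy in the gas phase. Then the triple-zeta set: set against B3LYP-D3(BJ)/def2-SVP, B3LYP-D3(BJ)/def2-TZVP//B3LYP-D3(BJ)/def2-SVP raises the barrier, counted from the separated molecules, by 3.0 kcal/mol, both in electronic energy in the gas phase. On to the second family, again with the triple-zeta set: set against B3LYP-D3(BJ)/def2-SVP, ωB97M-V/def2-TZVP//B3LYP-D3(BJ)/def2-SVP raises the barrier, counted from the separated molecules, by 5.8 kcal/mol, both in electronic energy in the gas phase. One level remains: set against B3LYP-D3(BJ)/def2-SVP, ωB97X-D/def2-SVP//B3LYP-D3(BJ)/def2-SVP raises the barrier, counted from the separated molecules, by 4.2 kcal/mol, both in electronic energy in the gas phase.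

Those are the differences. How high is the barrier itself at each level? For the whole series, with the saddle point and the minima on both sides kept as optimised at B3LYP-D3(BJ)/def2-SVP, the barrier in electronic energy above the separated molecules in the gas phase comes to 11.1 kcal/mol at B3LYP-D3(BJ)/def2-SVP, 21.9 kcal/mol at B3LYP/6-31G(d), 10.7 kcal/mol at B3LYP-D3(BJ)/6-31G(d), 14.1 kcal/mol at B3LYP-D3(BJ)/def2-TZVP, 16.9 kcal/mol at ωB97M-V/def2-TZVP and 15.4 kcal/mol at ωB97X-D/def2-SVP.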